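In `C[c:3]1[n:4][n:1][cH:9][n:6][n:10]1.CC(C)C[CH:5]=[CH2:2]>>CC(C)C[C@@H:5]1[C@@H:9]2[N:1]=[N:4][C@@:3](C)([N:10]=[N:6]2)[CH2:2]1`, C3 of the azine carries a methyl group and C9 a hydrogen, while C5 of the alkene carries an isobutyl group and a hydrogen, and C2 is a methylene end. As drawn, from left to right, this step is a Diels-Alder reaction of an azine with an alkene. The azine `C[c:3]1[n:4][n:1][cH:9][n:6][n:10]1` is a six-membered ring of four nitrogens and two carbons, running C3, N4, N1, C9, N6, N10, with each ring carbon between two nitrogens. The alkene `[CH2:2]=[CH:5]CC(C)C` has its one double bond between C2 and C5. The product `CC(C)C[C@H:5]1[CH2:2][C@:3]2(C)[N:10]=[N:6][C@H:9]1[N:1]=[N:4]2` is a bicycle with C3 and C9 as bridgeheads, linked by three bridges of two atoms each: N4 and N1, N10 and N6, C2 and C5. The two bonds new on the product side are C3-C2, which joins the methylene end to the methyl-bearing carbon, and C9-C5, which joins the isobutyl-bearing carbon to the ring carbon with the hydrogen. C2-C5 drops to a single bond. C3-N4, C3-N10, N1-C9 and N6-C9 drop to single bonds, and N4-N1 and N10-N6 rise to double bonds. The two levels differ in how the energy is computed, not in the structures: the geometries are those of B3LYP-D3(BJ)/def2-SVP; reaction energies are differences between the separate, relaxed molecules of the two sides; all energies are electronic energies in the gas phase. This step's reaction energy reads -23.2 kcal/mol at B3LYP-D3(BJ)/def2-SVP and -26.5 kcal/mol at ωB97M-V/def2-TZVP, a shift of -3.3 kcal/mol. Over 586 counted steps of this class, the same change of level shifts the reaction energy by -3.8 kcal/mol in the median, by -5.1 kcal/mol to -2.7 kcal/mol in eight of ten; this step, one of those counted, lies inside that span. On a further step of the class, the estimate of the reaction energy at ωB97M-V/def2-TZVP is the value at B3LYP-D3(BJ)/def2-SVP less 3.8 kcal/mol, allowing 1.3 kcal/mol, that span's farthest reach from its median; it is the shift's spread that the margin measures: how near either level comes to the true value is another matter. Worked on this step, -23.2 kcal/mol less 3.8 kcal/mol makes -27.0 kcal/mol; the value computed at ωB97M-V/def2-TZVP is -26.5 kcal/mol; the difference, 0.5 kcal/mol, is inside the margin.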